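`CO[C:1]1=[C:7](OC)[CH2:9][C:5](=O)[O:3][CH2:2]1>>CO[C:1]([C:7](OC)=[CH2:9])=[CH2:2].O=[C:5]=[O:3]`

`CO[C:1]1=[C:7](O[Si](C)(C)C)[CH2:9][C:5](=O)[O:3][CH2:2]1>>CO[C:1]([C:7](O[Si](C)(C)C)=[CH2:9])=[CH2:2].O=[C:5]=[O:3]`

The two reactions drawn here belong to one class: read from left to right, each is a retro-hetero-Diels-Alder loss of carbon dioxide from a 3,6-dihydro-2-pyranone to a diene.

Same in both: the ring and everything that happens to it. Each reactant is a six-membered ring with one oxygen in it, a cyclic ester, and its ring double bond carries two oxygen substituents. By the labels, the ring runs C1, C7, C9, C5, O3, C2 and back to C1. C5 is the carbonyl carbon, with its outer oxygen, and the ring double bond is C7-C1. C1 bears a methoxy group in both members, and that one stays put.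

Two ring bonds break: C9-C5 and C2-O3. Nothing forms between atoms that start apart. The rest is redrawn double bonds: C7-C1 drops to a single bond, C9-C7 rises to a double bond, C1-C2 rises to a double bond, and O3-C5 rises to a double bond. The ring opens into two molecules: carbon dioxide, made of C5, O3 and the carbonyl oxygen, and a four-carbon diene running C9, C7, C1, C2, with methylene ends at C9 and C2.

The one change is the group on C7: methoxy in the methoxy member, trimethylsiloxy in the trimethylsiloxy member. C7 holds neither breaking bond; it sits next to C9, one end of C9-C5, and two bonds from C2. The group stays on C7 in the diene.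

The zero of both barriers is the reactant at its lowest located minimum; one set of geometries, from B3LYP-D3(BJ)/def2-SVP, serves both levels; a gap is called only where it is larger than 1.0 kcal/mol; the numbers compared are electronic energies in the gas phase.

For the methoxy member the barrier at B3LYP-D3(BJ)/def2-SVP is 32.0 kcal/mol, for the trimethylsiloxy member it is 30.8 kcal/mol: the trimethylsiloxy member has the lower barrier, by 1.2 kcal/mol.

At B3LYP-D3(BJ)/def2-TZVP one finds a barrier of 28.1 kcal/mol for the methoxy member and of 29.0 kcal/mol for the trimethylsiloxy member; with 0.9 kcal/mol between the two, the barriers are too close to call.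

Between B3LYP-D3(BJ)/def2-SVP and B3LYP-D3(BJ)/def2-TZVP the two barriers move by -3.9 kcal/mol (the methoxy member) and -1.8 kcal/mol (the trimethylsiloxy member); the trimethylsiloxy member's barrier less the methoxy member's makes a gap of -1.2 kcal/mol before the change and of +0.9 kcal/mol after, a move of 2.1 kcal/mol.

Among 387 counted pairs that 306 reactions of the class form, 3.0 kcal/mol is the median size of a barrier's move and 0.4 kcal/mol that of a gap's; eight of ten gaps move by 0.8 kcal/mol or less; of the 267 pairs whose gap is called at B3LYP-D3(BJ)/def2-SVP, the order at B3LYP-D3(BJ)/def2-TZVP is the same in 244, the reverse in none and too close to call in 23; the count takes in this pair too.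

Where a further pair of the class comes in, carry the gap over from B3LYP-D3(BJ)/def2-SVP to B3LYP-D3(BJ)/def2-TZVP unchanged and allow 0.8 kcal/mol, which covers eight cases of ten; the barriers themselves move at least twice as far: 3.0 kcal/mol in the median against 0.4 kcal/mol; these numbers are on the change of level alone, not on how true either level is.

Worked on this pair: a move of 2.1 kcal/mol, beyond the allowance of 0.8 kcal/mol; the trimethylsiloxy member has the lower barrier at B3LYP-D3(BJ)/def2-SVP; at B3LYP-D3(BJ)/def2-TZVP the two are too close to call.

How often such an estimate holds was counted on some computed cases of the class; for further cases it may hold less often.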